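The reactant side holds one molecule, `[H]/N=[CH:8]/[NH:9][N:4](C)[NH2:1]`: a formamidine unit whose amino nitrogen is tied to a second nitrogen that carries a methyl group and a terminal amino group. The product side shows `[H]/[N:9]=[N:4]/C` and `[H]/N=[CH:8]/[NH2:1]`. As drawn, N1-C8 forms, while N9-C8 breaks and N4-N1 breaks. In the calculation, where the path ends, the product molecules lie side by side in one complex.

Atom by atom, the IAO charge, at B3LYP-D3(BJ)/def2-SVP, in e at the reactant end of the path, then at the transition state, then at the product end: C8 0.12, 0.16, 0.15; N9 -0.24, -0.47, -0.28; N4 -0.09, -0.07, -0.12; N1 -0.48, -0.25, -0.47.

N1 is the nitrogen of the terminal amino group, and N9 is the nitrogen that links the formamidine carbon to the methyl-bearing nitrogen; at the transition state N1 is more positive than at the reactant end of the path, by 0.23 e, and than at the product end, by 0.22 e; at the transition state N9 is more negative than at the reactant end of the path, by 0.23 e, and than at the product end, by 0.19 e.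

Bond by bond, the Wiberg order (IAO basis, at B3LYP-D3(BJ)/def2-SVP) at the reactant end of the path, the transition state, the product end: N1-C8 0.01, 0.83, 1.27; N9-C8 1.15, 0.54, 0.00; N4-N1 0.97, 0.74, 0.05; N4-N9 1.03, 1.13, 1.97.

The carbon C8 exchanges one nitrogen neighbour for another within a ring of four reacting atoms, and of the bonds that form or break, N1-C8, which forms, has come furthest at the transition state, 65% of its change in bond order, and N4-N1, which breaks, least, 24%.

Over the bonds that form or break (N1-C8, N9-C8 and N4-N1), and not over those that only change their order, the synchronicity at the transition state comes to 0.76; at 1 all of them would have gone through the same share of their change in bond order.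

In the mode that belongs to the single imaginary frequency of 569i cm-1 at the transition state, N4-N1 has the largest share of the stretching of the three forming and breaking bonds: 72%.

Added up over the changing bonds that end at one atom, the Wiberg orders at the reactant end of the path, at the transition state and at the product end come to: N1 (N1-C8 and N4-N1): 0.98, 1.57, 1.32, highest at the transition state; N9 (N9-C8 and N4-N9): 2.18, 1.67, 1.97, lowest at the transition state.

Highest at the transition state, by 0.10 or more against both ends, in 97, neither highest nor lowest by that much in 2, lowest in 1: that is how the sum of the orders of an atom's changing bonds stands in every 100 labelled nitrogen and oxygen atoms, in the steps computed for this set as this one was, that have two or more such bonds and are more positive at the transition state than at either end of the path; N1 is among the 97 with the highest sum at the transition state.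

For the passage of the amino group from the methyl-bearing nitrogen to the formamidine carbon, the calculation gives a 59.5 kcal/mol barrier in electronic energy above the minimum at the reactant end of the path at ωB97M-V/def2-TZVP//B3LYP-D3(BJ)/def2-SVP in the gas phase.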